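The bonds to be made and broken can be read off the reaction as drawn: `F[C:4](=[CH2:9])[CH:1]=[O:3].C1CO[CH:2]=[CH:7]C1>>F[C:4]1=[CH:1][O:3][C@@H:2]2OCCC[C@@H:7]2[CH2:9]1`. The step drawn here, read from left to right, is a hetero-Diels-Alder reaction of a heterodiene with an alkene. The two new bonds are C9-C7 and O3-C2. No bond breaks outright; three double bonds give way. C9-C4, C1-O3 and C7-C2 each drop to a single bond. C4-C1 rises to a double bond.

The heterodiene is `[CH2:9]=[C:4](F)[CH:1]=[O:3]`, a three-carbon aldehyde whose reacting chain runs C9, C4, C1, O3. C1 is the aldehyde carbon, carrying one hydrogen and doubly bonded to O3. C4, next to it, carries the fluorine and is doubly bonded to C9, a methylene end with two hydrogens. The alkene is `[CH:7]1=[CH:2]OCCC1`, a six-membered ring of five carbons and one oxygen, with C7-C2 as its one double bond. C2 bears the ring oxygen and one hydrogen. C7 bears one hydrogen and a ring methylene group. The methylene end C9 of the aldehyde bonds to C7, and the aldehyde oxygen O3 bonds to C2.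

The product `F[C:4]1=[CH:1][O:3][C@@H:2]2OCCC[C@@H:7]2[CH2:9]1` has a new six-membered ring of C4, C1, O3, C2, C7 and C9, fused to the old ring along C7-C2. C2 now bears two oxygens, O3 and the old ring oxygen, and C7 bears C9. The fluorine stays on C4, which is now doubly bonded to C1, and C2 and C7 are stereocentres, each with one hydrogen.

Both barriers are electronic energies in the gas phase, counted from the separated molecules, on geometries from B3LYP-D3(BJ)/def2-SVP. At B3LYP-D3(BJ)/def2-SVP this step's barrier is 18.2 kcal/mol, at B3LYP-D3(BJ)/def2-TZVP 21.1 kcal/mol: a move by +2.9 kcal/mol. Among the 153 steps of its class computed alike the median move is +3.8 kcal/mol; between +3.0 kcal/mol and +4.5 kcal/mol lie eight of ten: this step lies under the lower end of that span. Add the class's median to a barrier at B3LYP-D3(BJ)/def2-SVP: in eight of ten or more of these steps the sum lay within 0.8 kcal/mol of the barrier at B3LYP-D3(BJ)/def2-TZVP; on a next step of the class allow for as much. Tried on this step: 22.0 kcal/mol expected, 21.1 kcal/mol found at B3LYP-D3(BJ)/def2-TZVP: off by 0.9 kcal/mol, outside the allowance.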